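In the ring of six reacting atoms at the saddle point, which bonds change in `[H]/N=[C:9](/[NH2:2])[CH2:7][C:3](C=O)=[CH2:8]>>O=C[C:3]([CH3:8])=[CH2:7].N=[C:9]=[NH:2]`, and how high is the barrier of this step?

A class here gathers steps in which the same bonds change; in this step a carbon-hydrogen bond forms, a carbon-carbon bond breaks, a hydrogen-nitrogen bond breaks, a carbon-carbon single bond becomes a double bond, a carbon-nitrogen single bond becomes a double bond and a carbon-carbon double bond becomes a single bond; its fellow members are steps that start from one molecule, from two public data sets, recomputed here. Membership goes by the changing bonds and by which of them share an atom, not by what else the molecule bears; the largest member has 10 non-hydrogen atoms.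

The reactant `[H]/N=[C:9](/[NH2:2])[CH2:7][C:3](=[CH2:8])C=O` is a neutral open chain. Its carbon C9 bears an imine nitrogen, which carries one hydrogen, and the amino nitrogen N2, which carries H2 and a second hydrogen. C9 is joined to the methylene carbon C7, and C7 to C3. C3 carries a formyl group and stands in a double bond to the terminal methylene carbon C8. H2 changes partner: the N2-H2 bond breaks and C8-H2 forms. C7-C9 breaks, and this cut divides the chain into two molecules. C9-N2 rises to a double bond, C7-C3 rises to a double bond and C3-C8 drops to a single bond. New in the unsaturated aldehyde `[CH2:7]=[C:3]([CH3:8])C=O` are the methyl group C8 on C3 and the double bond from C3 to the terminal methylene C7; new in the carbodiimide `N=[C:9]=[NH:2]` is the second double bond at C9, which now bears two nitrogens with one hydrogen each.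

Measured from the minimum at the reactant end of the path, the two barriers share one level, B3LYP-D3(BJ)/def2-SVP in the gas phase, which also gave geometries and harmonic frequencies; in this class one molecule passes through the saddle point. No vibration is ever at rest; what all of them keep at absolute zero is the zero-point energy, and its change enters the barrier. The electronic barrier of this step, 57.0 kcal/mol, becomes 51.6 kcal/mol with zero-point energy: the correction amounts to -5.4 kcal/mol. 44 of this class's steps give a median correction of -4.6 kcal/mol; their middle four fifths span -5.4 kcal/mol to -3.5 kcal/mol; the step told here lies at the lower end of that range. With 4.6 kcal/mol taken off, the electronic barrier met the barrier with zero-point energy within 1.1 kcal/mol in at least four of five counted steps; the same serves for a further step of the class. Here: 57.0 kcal/mol less 4.6 kcal/mol leaves 52.4 kcal/mol, against 51.6 kcal/mol computed: 0.8 kcal/mol apart, inside the margin.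

How often such an estimate holds was counted on some computed cases of the class; for further cases it may hold less often.

B3LYP-D3(BJ)/def2-SVP puts this step's electronic barrier too low: on the same geometries ωB97M-V/def2-TZVP gives 65.1 kcal/mol.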